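What the forecaster could see was the pair of drawn molecules, the drawn product, the bonds that change, and the level and medium asked for. What it could not see was any number: no length, no bond order, no energy. The case is the cycloaddition `C[C:6]([CH:3]=[CH2:2])=[CH2:1].O=C[CH:7]=[CH2:5]>>C[C:6]1=[CH:3][CH2:2][CH2:5][C@@H:7](C=O)[CH2:1]1`, and partner A is `[CH2:2]=[CH:3][C:6](=[CH2:1])C`, which bears C1, C2, C3 and C6, and partner B is `[CH2:5]=[CH:7]C=O`, which bears C5 and C7. Read off the drawing, C2-C5 forms and C1-C7 forms, and a carbocycle of six atoms results. In that ring the methyl group stands on C6 and the aldehyde group on C7, with C1 between the two. C3-C6 rises to a double bond. C2-C3 drops to a single bond, and so do C6-C1 and C5-C7. The path treated here is the endo one, with the four-carbon unit of partner A s-cis, and the reacting atoms form a ring of six at the transition state.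

The forecaster reasoned that the aldehyde group would pull electron density out of partner B. It reasoned that C5, the unsubstituted end, should then be the most reactive carbon of that molecule. In the forecaster's view, C2 would receive the methyl group's electron release by way of C6 and C3, but that view is mistaken, as the release goes mainly to C1. The forecaster concluded that C2-C5 should be the shorter of the two forming bonds at the transition state, and that C1-C7 should be the longer one by a clear margin. On the energy, the forecaster argued that the placing of the methyl and aldehyde groups across C1 would be the less favourable of the two possible pairings, so it expected some added cost. The forecaster thought that the endo arrangement would give part of that cost back. It judged that a simple diene with a mildly activated dienophile should set the scale of the barrier. The forecaster assumed that both forming bonds would still be long and that both partners would be only partly distorted toward the product, so it expected an early transition state.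

The discussion now passes to the optimised saddle point, taking geometry before energy. The structure is characterised by a single imaginary frequency of 433i cm-1, and the path runs in one stage. The bond that joins the two unsubstituted ends is taken up at the start, and the saddle point shows a C2-C5 distance of 2.04 Å at the transition state. On this distance, the forecast of 2.12 Å for C2-C5 is 0.08 Å longer than the calculated value and counts as a hit. The second contact joins C7, which carries the aldehyde group, to C1, which is bonded to the methyl-bearing C6. Here the optimised geometry has a C1-C7 distance of 2.57 Å. The forecast of 2.58 Å for C1-C7 is 0.01 Å longer than the calculated value and counts as a hit.

Distances alone leave open how much bonding has developed, and a definition is needed for that question: bond orders are Wiberg bond orders in the IAO basis and charges are IAO charges, at B3LYP-D3(BJ)/def2-SVP. The analysis assigns C2-C5 with a bond order of 0.48 at the transition state and C1-C7 with a bond order of 0.21. Expressed against the whole change from reactants to product, C2-C5 stands at 47% of its change in bond order, while C1-C7 stands at 21% of its change in bond order. Over the pair, the two forming bonds have made 34% of their change in bond order on average. The same analysis returns a synchronicity of 0.62 at the transition state. Regarding the place of the saddle point on the path, the blind forecast that the transition state would be early holds: the transition state is early.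

What remains is the energy, and a convention comes with it: unless something else is named, an energy here is an electronic energy at ωB97M-V/def2-TZVP on geometries from B3LYP-D3(BJ)/def2-SVP in the gas phase, and a barrier is counted from the separated molecules. The ring closure as a whole comes with a -45.6 kcal/mol reaction energy in electronic energy between the separate, relaxed molecules of the two sides at ωB97M-V/def2-TZVP//B3LYP-D3(BJ)/def2-SVP in the gas phase. At the level of the geometry the barrier can be taken apart into the cost of deforming each molecule and what the deformed molecules give back to each other: the 18.6 kcal/mol of electronic energy to distort partner A, the 10.6 kcal/mol of electronic energy to distort partner B and the electronic interaction energy of -20.5 kcal/mol between them add up to the barrier of 8.7 kcal/mol in electronic energy above the separated molecules at B3LYP-D3(BJ)/def2-SVP in the gas phase. For the climb itself the calculation gives a barrier in electronic energy above the separated molecules at ωB97M-V/def2-TZVP//B3LYP-D3(BJ)/def2-SVP in the gas phase that comes to 16.5 kcal/mol. Set against that figure, the blind forecast of 17.5 kcal/mol for the barrier in electronic energy above the separated molecules at ωB97M-V/def2-TZVP//B3LYP-D3(BJ)/def2-SVP in the gas phase lies 1.0 kcal/mol over the calculated value and counts as a hit.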